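Notes to self on the aryl crotyl ether step, `C/[CH:10]=[CH:12]/[CH2:13][O:8][c:3]1[cH:5][cH:4][c:6]([N+](=O)[O-])[cH:11][cH:7]1>>C[C@@H:10]([CH:12]=[CH2:13])[C@@H:5]1[C:3](=[O:8])[CH:7]=[CH:11][C:6]([N+](=O)[O-])=[CH:4]1`. The forecaster reasoned from the drawn ether that six atoms would trade their bonds in one sweep. The forecaster pictured the double bonds of that array sliding over while the two end bonds change.

What the drawings show: in `C/[CH:10]=[CH:12]/[CH2:13][O:8][c:3]1[cH:5][cH:4][c:6]([N+](=O)[O-])[cH:11][cH:7]1` O8 links the ring carbon C3 to the methylene carbon C13. C5 is the ring carbon next to C3, and C10 is the alkene carbon that bears the methyl group. The nitro group stands on C6, across the ring from C3. O8-C13 breaks. C5-C10 forms. In the product `[CH2:13]=[CH:12][C@H:10](C)[C@H:5]1[CH:4]=[C:6]([N+](=O)[O-])[CH:11]=[CH:7][C:3]1=[O:8]` C3-O8 rises to a double bond and C13-C12 rises to a double bond, while C12-C10 drops to a single bond.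

Now the rest of the forecast. The forecaster thought that the benzene ring would give up its special stability on the way to the dienone, and that this should make the step demanding. It reasoned that the nitro group would pull electron density from C5, and that the barrier should go up a little for that. For the breaking carbon-oxygen bond the forecaster assumed the stretch usual for six-membered pericyclic saddle points. The forming carbon-carbon contact was expected to be the longer of the two. The forecaster argued that the methyl group on C10 should push that contact out a bit further. The forecaster judged that the breaking would be advanced while the new bond would still be unfinished, and it concluded that the saddle point should sit in the middle of the path.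

On to the calculation, geometry to begin with. The optimised saddle point is a chair, six of the labelled atoms form its ring, and it has a single imaginary frequency of 311i cm-1. The carbon-carbon contact comes out as a C5-C10 distance of 2.24 Å at the transition state. The forecast of 2.25 Å for C5-C10 is 0.01 Å longer than the calculated value and counts as a hit. The ether bond starts with an O8-C13 distance of 1.43 Å at the reactant end of the path, and the saddle point shows an O8-C13 distance of 2.26 Å at the transition state. For this second distance, the forecast of 2.05 Å for O8-C13 is 0.21 Å shorter than the calculated value.

How far along is each bond? A convention is needed for that: the bond orders are of Wiberg's kind, in the IAO basis and the charges are IAO charges, at B3LYP-D3(BJ)/def2-SVP. By this count O8-C13 has made 78% of its change in bond order at the transition state, and C5-C10 has made 39% of its change in bond order. Averaged, the two forming and breaking bonds have made 58% of their change in bond order on average. On where the saddle point lies: the blind forecast that the transition state would be central holds: this is a central transition state.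

Now the energies. Their convention: the level is ωB97M-V/def2-TZVP//B3LYP-D3(BJ)/def2-SVP in the gas phase and the energies are given in electronic energy, unless something else is named; a barrier is counted from the minimum at the reactant end of the path. The product side gives a reaction energy in electronic energy between the minima at the two ends of the path at ωB97M-V/def2-TZVP//B3LYP-D3(BJ)/def2-SVP in the gas phase that comes to 15.8 kcal/mol. The climb itself is a barrier in electronic energy above the minimum at the reactant end of the path at ωB97M-V/def2-TZVP//B3LYP-D3(BJ)/def2-SVP in the gas phase that comes to 40.5 kcal/mol. The blind forecast of 33.0 kcal/mol for the barrier in electronic energy above the minimum at the reactant end of the path at ωB97M-V/def2-TZVP//B3LYP-D3(BJ)/def2-SVP in the gas phase lies 7.5 kcal/mol under the calculated value.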